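Look first at what sits on the reacting atoms. In `Cl[C:5]#[N+:3][O-:1]` a chlorine is attached to C5, and O1 carries the formal negative charge next to the positively charged N3. In `O=C(C1CC1)[CH:8]=[CH2:4]` C4 is an unsubstituted methylene end, while C8 bears the ketone group, whose other side is a cyclopropyl ring. What has to happen? C5-C4 forms and O1-C8 forms, so a ring closes, and you arrive at `O=C(C1CC1)[C@H:8]1[O:1][N:3]=[C:5](Cl)[CH2:4]1`. At the saddle point the reacting atoms form a ring of five atoms, and the enone is s-cis.

How high would you put the barrier from the drawings alone? A forecaster who saw only the structures expected both new bonds to be made at one saddle point. The forecaster reasoned that the acyl group lowers the empty orbital of the alkene. It reasoned that the chlorine pulls down the frontier orbitals of the dipole, and that the filled orbital of the dipole and the empty orbital of the enone should still be reasonably matched. The s-cis enone was thought to keep its conjugation at the saddle point, so the climb should be typical of such an addition. For the reaction energy the forecaster argued that two pi bonds are traded for two sigma bonds, and that losing the energetic dipole should release a great deal of energy.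

Now you need a convention: unless something else is named, an energy here is an electronic energy at ωB97M-V/def2-TZVP on geometries from B3LYP-D3(BJ)/def2-SVP in the gas phase, and a barrier is counted from the separated molecules. With that settled, the calculation finds a barrier of 5.2 kcal/mol in electronic energy above the separated molecules at ωB97M-V/def2-TZVP//B3LYP-D3(BJ)/def2-SVP in the gas phase. On the climb, the blind forecast of 11.0 kcal/mol for the barrier in electronic energy above the separated molecules at ωB97M-V/def2-TZVP//B3LYP-D3(BJ)/def2-SVP in the gas phase came out 5.8 kcal/mol too high. For the whole step you get a reaction energy in electronic energy between the separate, relaxed molecules of the two sides at ωB97M-V/def2-TZVP//B3LYP-D3(BJ)/def2-SVP in the gas phase that comes to -60.9 kcal/mol. The blind forecast of -48.0 kcal/mol for the reaction energy in electronic energy between the separate, relaxed molecules of the two sides at ωB97M-V/def2-TZVP//B3LYP-D3(BJ)/def2-SVP in the gas phase came out 12.9 kcal/mol too high.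

Is that one number the barrier? It is one of several. Walk through the kinds of energy. To begin, going from electronic energy to electronic energy with zero-point energy at B3LYP-D3(BJ)/def2-SVP in the gas phase moves the barrier, counted from the separated molecules, by 0.9 kcal/mol, which counts as about the same. The enthalpy of activation is the difference in heat content between the saddle point and the starting point, thermal terms included. Here going from electronic energy to enthalpy at B3LYP-D3(BJ)/def2-SVP in the gas phase moves the barrier, counted from the separated molecules, by 0.0 kcal/mol, which counts as about the same. The free energy is another matter, and the same saddle point now stands at a barrier of 20.1 kcal/mol in free energy (harmonic, 1 atm) above the separated molecules at ωB97M-V/def2-TZVP//B3LYP-D3(BJ)/def2-SVP in the gas phase. Treat the low modes differently and you read a barrier of 19.1 kcal/mol in free energy (low modes after Grimme, 1 atm) above the separated molecules at ωB97M-V/def2-TZVP//B3LYP-D3(BJ)/def2-SVP in the gas phase. Change the standard state as well and it becomes a barrier of 17.2 kcal/mol in free energy (low modes after Grimme, 1 M) above the separated molecules at ωB97M-V/def2-TZVP//B3LYP-D3(BJ)/def2-SVP in the gas phase.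

And from where do you count? There is a second starting point to try. Counting from it, you have a barrier of 10.4 kcal/mol in electronic energy above the complex of the two partners at ωB97M-V/def2-TZVP//B3LYP-D3(BJ)/def2-SVP in the gas phase. In free energy the same zero yields a barrier of 12.9 kcal/mol in free energy (harmonic, 1 atm) above the complex of the two partners at ωB97M-V/def2-TZVP//B3LYP-D3(BJ)/def2-SVP in the gas phase.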